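`CC(=O)c1cccc[c:8]1[O:7]/[C:4](C)=[N:6]/C>>CC(=O)c1cccc[c:8]1[N:6](C)[C:4](C)=[O:7]`

`CCC(=O)c1cccc[c:8]1[O:7]/[C:4](C)=[N:6]/C>>CCC(=O)c1cccc[c:8]1[N:6](C)[C:4](C)=[O:7]`

As drawn, from left to right, either reaction is a Chapman rearrangement.

A single change separates the two structures: the alkyl group on the ketone carbonyl is a methyl group in the acetyl member and an ethyl group in the propanoyl member. Each reactant is a benzene ring with two substituents on neighbouring ring carbons. C8 carries O7, and the adjacent ring carbon carries the ketone. O7 is joined to C4, which bears a methyl group and is double-bonded to N6; N6 bears a methyl group of its own, and this imidate unit is identical in both members. In both reactions the new bond C8-N6 forms and C8-O7 breaks, so the ring carbon C8 exchanges its oxygen for a nitrogen. O7-C4 rises to a double bond and C4-N6 drops to a single bond. The changed group stands on none of the atoms C8, O7, C4 and N6, and on no atom bonded to them: the ketone carbon that holds it is joined to the ring carbon next to C8, so the group lies further off. Each product is a tertiary amide: N6 stands on C8 and keeps its methyl group, and C4, bearing its methyl group, is now the carbonyl carbon with O7.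

The kind of energy and the medium stay the same throughout: electronic energy, in the gas phase; the energies at both levels rest on the geometries optimised at B3LYP-D3(BJ)/def2-SVP; a barrier means, for both members, the height above the reactant at its lowest located minimum; at 1.0 kcal/mol or less a gap counts as too close to call.

For the acetyl member the barrier at B3LYP-D3(BJ)/def2-SVP is 32.3 kcal/mol, for the propanoyl member it is 33.7 kcal/mol: the acetyl member has the lower one, by 1.4 kcal/mol.

The acetyl member comes to a barrier of 32.6 kcal/mol at ωB97M-V/def2-TZVP, the propanoyl member to one of 34.4 kcal/mol; the acetyl member's is the lower by 1.8 kcal/mol.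

With the change of level the acetyl member's barrier moves by +0.3 kcal/mol and the propanoyl member's by +0.7 kcal/mol; the propanoyl member's barrier less the acetyl member's makes a gap of +1.4 kcal/mol before the change and of +1.8 kcal/mol after, a move of 0.4 kcal/mol.

Over 178 counted pairs, made of 132 reactions of this class, a single barrier moves by a median of 0.5 kcal/mol, the gap of a pair by a median of 0.5 kcal/mol, signs left aside; eight of ten gaps keep within 1.0 kcal/mol; counted over the 99 pairs whose gap is called at B3LYP-D3(BJ)/def2-SVP: the same order at ωB97M-V/def2-TZVP in 79, the other order in none, too close to call in 20; this pair is one of those counted.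

Should a further pair of this class come up, take the gap at B3LYP-D3(BJ)/def2-SVP as the estimate of the gap at ωB97M-V/def2-TZVP, usually to within 1.0 kcal/mol; a barrier by itself moves by 0.5 kcal/mol in the median, no further than a gap (0.5 kcal/mol); these numbers leave aside how near either level comes to the truth.

This pair's own move of the gap, 0.4 kcal/mol, lies within the 1.0 kcal/mol of eight in ten; the order of the two holds, with the acetyl member the lower at B3LYP-D3(BJ)/def2-SVP as at ωB97M-V/def2-TZVP.

How often such an estimate holds was counted on some computed cases of the class; for further cases it may hold less often.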